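How high is the barrier to this step? The step runs as follows: `[RhH2+:1]<-1<-2(<-[CH:5](OC(=O)N3[C@H]4CC[C@@H]([C@@H]4CC3=O)C(OCc3ccccc3)=O)=[CH2:3]1)(<-[OH]C)<-[P:4](CCC[P:6]2(C)C)(C)C>>[RhH+:1]<-1([C@H:5]([CH3:3])OC(=O)N2[C@@H]3[C@@H](CC2=O)[C@H](CC3)C(=O)OCc2ccccc2)(<-[OH]C)<-[P:4](C)(C)CCC[P:6]1(C)C`

The change drawn is an insertion of an alkene into one rhodium-hydrogen bond of a cationic dihydride. At the start, Rh1 carries H1 and a further hydride and holds the alkene carbons C5 and C3 side-on, with C5 bearing the oxygen of a carbamate. The nitrogen of that carbamate belongs to a lactam ring, which is fused to a carbocycle carrying a benzyl ester. OrbMol v2 (a neural network potential) provided energies and coordinates. The ligands of Rh1 at the start include bis(dimethylphosphino)propane and methanol. The system is a cation with one charge, treated without a counterion. In the end structure, C5 sits on Rh1 as a secondary alkyl carbon with its carbamate oxygen attached, and C3 has become a methyl group. C3-H1 forms while Rh1-H1 and Rh1-C3 turn into an agostic contact.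

The forecaster saw the drawing, the type of step and a note on the start, and no number. It read the metal as a cationic rhodium with hydrides, a small, strongly donating chelate and a weakly held methanol, and it judged that H1, already beside the alkene, needed little reorganisation. It supposed that a phosphorus atom opposite a hydride or the alkene weakened those bonds and left H1 mobile, while the charge made the alkene electrophilic. It sent H1 to the terminal carbon C3 and left the metal on C5, where the oxygen stabilised the metal-carbon bond, although the electron-poor carbamate limited that donation and the remote lactam added little strain. Insertion of a pre-aligned alkene into a metal hydride looked very easy to it, and it forecast a low barrier. Trading a weak side-on bond and a metal-hydrogen bond for strong carbon-hydrogen and metal-carbon bonds pulled the step downhill, but the unsaturated centre left behind, helped only by any carbonyl contact, kept that gain moderate in its view. It placed the saddle point early to middling, with Rh1-H1 stretched only a little.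

The calculation then gave its answer. The alkene starts lined up with the bond from Rh1 to H1, so no turn is in the barrier. OrbMol v2 aims to copy ωB97M-V/def2-TZVPD; a small network taught at this level on similar steps corrected its electronic energies. Zero-point energy is left out of the electronic energies, while a hydrogen moves in this step. Barriers count from the starting minimum, as gas-phase electronic energy. The step requires a climb of 4.4 kcal/mol to the saddle point. A single starting conformer lies behind the barrier. The guess for the barrier, 6.0 kcal/mol, was 1.6 kcal/mol too high. The second minimum sits 3.5 kcal/mol below the first, which leaves a barrier that comes to 7.9 kcal/mol for the way back. The guess for the end minus the start, -9.0 kcal/mol, ended up 5.5 kcal/mol too low.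

Among the distances, Rh1-H1 comes to 1.63 Å in the transition structure, against 1.58 Å in the first minimum and 1.91 Å in the second minimum. The guess for Rh1-H1 at the saddle, 1.67 Å, turned out 0.04 Å too long. Rh1-C3 runs from 2.27 Å through 2.24 Å at the saddle point to 2.36 Å. Along the former alkene, in the first minimum C5-C3 is 1.36 Å, at the transition state 1.42 Å, in the second minimum 1.50 Å, and at the saddle point Rh1-C5 is 2.12 Å, in the second minimum 2.02 Å. Rh1-P4 passes from 2.38 Å in the first minimum to 2.32 Å at the transition state and to 2.22 Å in the second minimum, and in the first minimum Rh1-P6 is 2.26 Å, at the saddle point 2.31 Å, in the second minimum 2.37 Å. Seen from the migrating atom, in the first minimum the angle Rh1-H1-C3 is 69°, at the transition state about 90°, in the second minimum 97°. C3-H1 is 1.17 Å in the second minimum. The drawing omits it, but at the end H1 and C3 are still held by Rh1, an agostic contact. No length is given for C3-H1 at the saddle point, where the method is less certain. Forms with the ligands rearranged were not computed.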